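Which bonds change in the step `C1CCC(/[CH:6]=[S+:8]/[O-:5])C1.FC(F)(F)[C:3]#[CH:9]>>FC(F)(F)[C:3]1=[CH:9][O:5][S:8][C@H:6]1C1CCCC1`, and how high is its barrier?

Two new bonds have to be made: C6-C3 and O5-C9. Nothing has to be broken outright: C6-S8 drops to a single bond and C3-C9 drops to a double bond. O5-S8 stands as a single bond in both drawings.

One reactant, `[O-:5]/[S+:8]=[CH:6]/C1CCCC1`, carries a cyclopentyl ring and one hydrogen on C6. C6 is double-bonded to S8, and S8 holds O5. As drawn, S8 bears a formal positive charge and O5 a formal negative one. These three atoms make an open chain with C6 and O5 at its ends, and those two ends are the atoms that take up the new bonds. The other reactant, `[CH:9]#[C:3]C(F)(F)F`, is an alkyne: C3 carries the trifluoromethyl group, C9 carries a hydrogen, and the two are joined by a triple bond.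

The ends of the chain add across that triple bond. C6 joins C3, the carbon with the trifluoromethyl group, and O5 joins C9, the carbon with the hydrogen. S8 takes no new partner and stays between C6 and O5. The cyclopentyl ring takes no part, as none of its bonds changes.

In the product, `FC(F)(F)[C:3]1=[CH:9][O:5][S:8][C@H:6]1C1CCCC1`, the ring runs C3, C9, O5, S8, C6 and back to C3, with the double bond between C3 and C9. Three of these ring atoms, C6, S8 and O5, come from one reactant, and two, C3 and C9, from the other. The formal charges are gone: S8 and O5 are drawn neutral. C6 now holds four different substituents, namely hydrogen, the cyclopentyl ring, S8 and C3.

All of this happens in one step, with one saddle point between the reactants and the product. At that saddle point the reacting atoms C6, S8, O5, C9 and C3 form a ring of five atoms.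

No structure was relaxed in a solvent: each number there rests on single points at the gas-phase geometries and is set against the gas phase; energies are electronic, at B3LYP-D3(BJ)/def2-SVP, the barrier counted from the complex of the two partners; 0.5 kcal/mol or less counts as about the same. The calculation finds a barrier of 14.0 kcal/mol in the gas phase for this step. With the conductor-like model, acetonitrile raises the barrier by 0.7 kcal/mol; toluene raises it by 0.4 kcal/mol: the second counts as about the same as in the gas phase. With SMD, acetonitrile raises the barrier by 0.3 kcal/mol; toluene raises it by 0.2 kcal/mol: both count as about the same as in the gas phase. Which of the two continuum models is used, the conductor-like one or SMD, moves the barrier by no more than 0.5 kcal/mol for either solvent. The charges are IAO charges. The labelled atoms are C6, S8 and O5 of the open chain and C3 and C9 of the alkyne; at them C6-C3 and O5-C9 form, C6-S8 drops to a single bond and C3-C9 drops to a double bond. At the transition state the labelled atoms bear 0.38 e less charge, signs aside, than at the reactant end of the path. In every 100 steps computed alike whose labelled atoms bear over 0.10 e less charge, signs aside, at the transition state, acetonitrile in the conductor-like model lowers the barrier in 31, raises it in 33 and leaves it about the same in 36: this step belongs to the 33 with the higher barrier; in SMD acetonitrile leaves this step's barrier about the same. The def2-SVP basis is too small for the bonds of oxidised sulfur. With the geometries unchanged, a better level, ωB97M-V/def2-TZVP, gives this step a gas-phase barrier of 21.7 kcal/mol.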